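Question: how high is the barrier for the shift of the cyanate group in `[CH2:7]=[CH:8][C@H:9](C[Si](C)(C)C)[O:5][C:4]#[N:1]` to give `C[Si](C)(C)C/C=C/CN=C=O`, and how does that number depend on the way it is quoted?

Start from the structures as drawn. C9 bears the cyanate oxygen O5, the vinyl group C8-C7 and a methylene group that carries a trimethylsilyl group. N1 is the free end of the cyanate, joined to O5 through C4. In the product N1 is bonded to C7. The bond N1-C7 forms and O5-C9 breaks. The bonds C9-C8 and O5-C4 rise to double bonds, C8-C7 drops to a single bond and C4-N1 drops from a triple to a double bond. The reacting atoms N1, C4, O5, C9, C8 and C7 form a ring of six atoms at the transition state.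

The forecaster pictured the carbon-oxygen bond stretching ahead of the closing carbon-nitrogen bond, with some positive charge expected on the allyl carbons. The forecaster reasoned that the carbon-silicon bond next to C9 would donate into that charge and that the cyanate would leave easily, so it expected a barrier below that of the plain allyl cyanate. For the reaction energy the forecaster argued that an isocyanate should be much more stable than a cyanate, and it expected the inner trans alkene to add some further stabilisation.

A convention comes before any energy: unless something else is named, an energy here is an electronic energy at ωB97M-V/def2-TZVP on geometries from B3LYP-D3(BJ)/def2-SVP in the gas phase, and a barrier is counted from the reactant at its lowest located minimum. For the activation step, the blind forecast of 21.0 kcal/mol for the barrier in electronic energy above the reactant at its lowest located minimum at ωB97M-V/def2-TZVP//B3LYP-D3(BJ)/def2-SVP in the gas phase came out 5.6 kcal/mol too high. The blind forecast of -25.0 kcal/mol for the reaction energy in electronic energy between the separate, relaxed molecules of the two sides at ωB97M-V/def2-TZVP//B3LYP-D3(BJ)/def2-SVP in the gas phase came out 0.4 kcal/mol too high, which counts as a hit.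

Now the level of theory on fixed geometries: with the saddle point and the minima on both sides kept as optimised at B3LYP-D3(BJ)/def2-SVP, the barrier in electronic energy above the reactant at its lowest located minimum in the gas phase comes to 10.6 kcal/mol at B3LYP-D3(BJ)/def2-SVP, 10.7 kcal/mol at B3LYP/6-31G(d), 9.8 kcal/mol at B3LYP-D3(BJ)/6-31G(d), 19.3 kcal/mol at M06-2X/6-31G(d) and 15.4 kcal/mol at ωB97M-V/def2-TZVP. Against the level of the geometry itself, going from B3LYP-D3(BJ)/def2-SVP to B3LYP/6-31G(d)//B3LYP-D3(BJ)/def2-SVP, in electronic energy in the gas phase, moves the barrier, counted from the reactant at its lowest located minimum, by 0.1 kcal/mol, which counts as about the same. Keeping the dispersion correction, going from B3LYP-D3(BJ)/def2-SVP to B3LYP-D3(BJ)/6-31G(d)//B3LYP-D3(BJ)/def2-SVP, in electronic energy in the gas phase, moves the barrier, counted from the reactant at its lowest located minimum, by 0.8 kcal/mol, which counts as about the same. With another functional, going from B3LYP-D3(BJ)/def2-SVP to M06-2X/6-31G(d)//B3LYP-D3(BJ)/def2-SVP, in electronic energy in the gas phase, raises the barrier, counted from the reactant at its lowest located minimum, by 8.8 kcal/mol.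

The medium is the remaining setting. For toluene, going from the gas phase to a conductor-like polarizable continuum model of toluene at B3LYP-D3(BJ)/def2-SVP, in electronic energy, lowers the barrier, counted from the reactant at its lowest located minimum, by 1.7 kcal/mol, and going from the gas phase to the SMD (solvation model based on density) continuum model of toluene at B3LYP-D3(BJ)/def2-SVP, in electronic energy, lowers the barrier, counted from the reactant at its lowest located minimum, by 2.1 kcal/mol. For acetonitrile, going from the gas phase to a conductor-like polarizable continuum model of acetonitrile at B3LYP-D3(BJ)/def2-SVP, in electronic energy, lowers the barrier, counted from the reactant at its lowest located minimum, by 3.2 kcal/mol, and going from the gas phase to the SMD (solvation model based on density) continuum model of acetonitrile at B3LYP-D3(BJ)/def2-SVP, in electronic energy, lowers the barrier, counted from the reactant at its lowest located minimum, by 3.8 kcal/mol.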